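In `C[C@@H:3]1[N:9]=[N:1][CH2:4][CH:7]=[C:2]1C(F)(F)F>>C/[CH:3]=[C:2](\C(F)(F)F)[CH:7]=[CH2:4].[N:9]#[N:1]` the bonds that have to break are C3-N9 and C4-N1, and no two atoms that stand apart in the reactant end up bonded. The step drawn here, read from left to right, is a retro-Diels-Alder loss of dinitrogen from a 3,6-dihydropyridazine to a diene.

What is the reactant? It is a six-membered ring of C3, N9, N1, C4, C7 and C2, with a nitrogen-nitrogen double bond between N9 and N1 and a carbon-carbon double bond between C2 and C7.

What sits at the reacting atoms? C3 bears a methyl group and one hydrogen, and is a stereocentre as drawn. C4 is a methylene group. C7 bears one hydrogen, and C2 bears the trifluoromethyl group.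

What do the products look like? The ring opens into two molecules. N9 and N1 make up `[N:9]#[N:1]`, and N1-N9 becomes a triple bond. The four ring carbons make up the chain of the diene `[CH2:4]=[CH:7]/[C:2](=[CH:3]/C)C(F)(F)F`: C3-C2 rises to a double bond, C7-C4 rises to a double bond, and C2-C7 drops to a single bond.

One level serves throughout, B3LYP-D3(BJ)/def2-SVP, and the energies are electronic; the structures are the gas-phase ones throughout, and a solvent model is laid on them in single-point calculations; barriers are heights above the reactant at its lowest located minimum.

This step's barrier stands at 8.7 kcal/mol in the gas phase and at 10.6 kcal/mol in a conductor-like polarizable continuum model of acetonitrile: the change of medium shifts the barrier by +1.9 kcal/mol.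

In the class as counted, 345 steps, eight of ten shifts lie from +0.8 kcal/mol to +2.3 kcal/mol, around a median of +1.9 kcal/mol; this step, itself counted, lies within that span.

As for a further step of this class, the class's rule gives that step's barrier in the conductor-like model of acetonitrile as the one in the gas phase plus 1.9 kcal/mol; the margin that goes with the estimate is 1.1 kcal/mol, the farthest that the span runs from its median; the margin speaks of the shift alone and leaves open whether the continuum model is right; the margin of this class is larger than half of its median shift (1.1 kcal/mol against 1.9 kcal/mol): in eight of ten counted steps the barrier shifts the same way, by +0.8 kcal/mol at one end and +2.3 kcal/mol at the other.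

Put to this step, the rule gives 8.7 kcal/mol plus 1.9 kcal/mol, or 10.6 kcal/mol: to the tenth the barrier computed in the conductor-like model of acetonitrile; with nothing added the gap would be 1.9 kcal/mol.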